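In `N#CC/C=[C:4]1\[CH2:8][C:1](=O)[O:2]1>>N#CCC=[C:4]=[O:2].O=[C:1]=[CH2:8]`, C8-C4 breaks, C1-O2 breaks, C8-C1 rises to a double bond and O2-C4 rises to a double bond. The step drawn here, read from left to right, is a [2+2] cycloreversion of a 4-alkylidene beta-lactone to two ketenes. The reactant is a single molecule with a four-membered ring. C1 bears the carbonyl oxygen of the lactone, C8 is a methylene carbon with two hydrogens, and O2 is the ring oxygen. C4 is the alkylidene carbon: its exocyclic double bond joins it to a carbon bearing a cyanomethyl group. No bond forms between atoms that are apart in the reactant. The product side holds two separate molecules, both ketenes, and neither carries a ring. One is built on C4 and O2, with the carbon bearing the cyanomethyl group at its alkene end. The other is the parent ketene, built on C8 and C1, with C8 as its methylene end and C1 carrying the carbonyl oxygen. C1 and C4 are each the central carbon of two cumulated double bonds. The level is B3LYP-D3(BJ)/def2-SVP in the gas phase, for geometries and harmonic frequencies too; for both reaction energies the reactant side's energy is taken off the product side's: a difference between the separate, relaxed molecules of the two sides; in this class one molecule becomes two. The correction of this step is -5.1 kcal/mol: its reaction energy is 30.1 kcal/mol in electronic energy and 25.0 kcal/mol with zero-point energy. The correction is a change in zero-point energy, the energy that every vibration keeps even at absolute zero: two molecules made from one have fewer vibrations together than the one had. Class aside, over 8,144 computed steps in which one molecule becomes two, none larger than 24 non-hydrogen atoms, the median correction is -3.8 kcal/mol, four in five from -5.0 kcal/mol to -2.4 kcal/mol; where no class is known, take 3.8 kcal/mol off the electronic reaction energy and keep a margin of 1.4 kcal/mol. Set apart as this class, 54 counted steps show a median correction of -4.9 kcal/mol, with -5.3 kcal/mol to -4.5 kcal/mol for four in five; this step's own correction lies inside that range. Knowing the class sharpens the estimate: take 4.9 kcal/mol off the electronic reaction energy of a further step to reach the one with zero-point energy, margin 0.4 kcal/mol, as far as that range reaches from the median; a margin here is on the correction alone, not on the reaction energy's own accuracy. Here the rule by the count of molecules yields 26.3 kcal/mol and the calculation 25.0 kcal/mol: a gap of 1.3 kcal/mol, inside that rule's margin of 1.4 kcal/mol. With the class known, 30.1 kcal/mol less 4.9 kcal/mol comes to 25.2 kcal/mol, which leaves 0.2 kcal/mol to the computed 25.0 kcal/mol, inside the class's margin of 0.4 kcal/mol; the nearer estimate is the class's.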